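Read from its structures, the step as drawn is `[CH2:7]=[NH+:1][CH2-:5].C[C:4](C)=[CH:2]CC#N>>C[C:4]1(C)[CH2:7][NH:1][CH2:5][C@H:2]1CC#N`. The step drawn here, read from left to right, is a 1,3-dipolar cycloaddition of an azomethine ylide to an alkene. The dipole `[CH2:7]=[NH+:1][CH2-:5]` is a chain of three atoms with carbon at both ends: C7 and C5 are unsubstituted methylene ends, and the middle atom N1 bears one hydrogen. It is drawn with a positive formal charge on N1, a negative formal charge on C5 and a double bond at C7-N1. The alkene `C[C:4](C)=[CH:2]CC#N` is unsymmetrically substituted across C4-C2: C4 carries two methyl groups, and C2 carries one hydrogen and a cyanomethyl group. On the product side stands the single molecule `C[C:4]1(C)[CH2:7][NH:1][CH2:5][C@H:2]1CC#N`. Two bonds form: the new bond C7-C4 joins one methylene end to the carbon with the two methyl groups, and the new bond C5-C2 joins the other methylene end to the carbon with the cyanomethyl group. C7-N1 drops to a single bond, and C4-C2 drops to a single bond. The new ring has five atoms, one of them nitrogen. The formal charges on N1 and C5 are gone in the drawing of the product, which is neutral. Among the ring atoms, C4 is a quaternary carbon, and C2 is a stereocentre drawn with a defined configuration. Everything here is at B3LYP-D3(BJ)/def2-SVP in the gas phase, the geometries and harmonic frequencies too; in this class two molecules become one; each reaction energy is the difference between the separate, relaxed molecules of the two sides: what the product side has, less what the reactant side has. This step's reaction energy is -65.0 kcal/mol in electronic energy and -58.6 kcal/mol with zero-point energy: a correction of +6.4 kcal/mol. The correction is a change in zero-point energy, the energy that every vibration keeps even at absolute zero: one molecule made from two has more vibrations than the two had together. Over all 22,029 computed steps in which two molecules become one, whatever their class, none larger than 28 non-hydrogen atoms, +4.5 kcal/mol is the median correction, and from +3.4 kcal/mol to +5.6 kcal/mol lie four in five; where no class is known, add 4.5 kcal/mol to the electronic reaction energy and keep a margin of 1.1 kcal/mol. That margin comes from the classes counted, most of them cycloadditions, and holds less often outside them. +5.2 kcal/mol is the median correction of 449 counted steps of this one class; four in five of them lie from +4.6 kcal/mol to +6.3 kcal/mol; this step lies over that range. With the class known, add 5.2 kcal/mol to a further step's electronic reaction energy to get the one with zero-point energy, with a margin of 1.1 kcal/mol, that range's farthest reach from its median; a margin here is on the correction alone, not on the reaction energy's own accuracy. Here the rule by the count of molecules yields -60.5 kcal/mol and the calculation -58.6 kcal/mol: a gap of 1.9 kcal/mol, outside that rule's margin of 1.1 kcal/mol. By the class's rule the estimate is -65.0 kcal/mol plus 5.2 kcal/mol, or -59.8 kcal/mol: a gap of 1.2 kcal/mol to the computed -58.6 kcal/mol, outside that rule's margin of 1.1 kcal/mol; the nearer estimate is the class's.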